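In `COc1ccc(C2([S@H+:2][SiH2-:6])CC2)cc1>>COc1ccc(C2([S:2][SiH3:6])CC2)cc1`, the reacting atoms are S2, Si6 and H2, and the groups around them can be read directly from the drawing. S2 is a three-coordinate sulfur with a formal positive charge: it bears H2, Si6 and a quaternary carbon of a cyclopropane ring. Si6 stands next to it with a formal negative charge and carries two hydrogens beyond its bond to S2. The ring carbon on S2 also holds a benzene ring, and a methoxy group sits on that benzene ring at the position opposite the cyclopropane. As drawn, from left to right, this step is a shift of a hydrogen from sulfur to silicon in the Lewis adduct of a silylene with a single thiol molecule, the second half of the insertion into the S-H bond, computed in the gas phase. Each side of the drawing is a single molecule, and both sides have the same composition. The S2-H2 bond breaks and the Si6-H2 bond forms, which passes H2 between two atoms already joined to one another. New in `COc1ccc(C2([S:2][SiH3:6])CC2)cc1` is a neutral silicon bearing three hydrogens, one of them H2, beside a neutral two-coordinate sulfur. Both barriers are electronic energies in the gas phase, counted from the reactant at its lowest located minimum, on geometries from B3LYP-D3(BJ)/def2-SVP. From B3LYP-D3(BJ)/def2-SVP to ωB97M-V/def2-TZVP this step's barrier goes from 15.9 kcal/mol to 20.1 kcal/mol: by +4.2 kcal/mol. The median move among 141 steps of its class computed alike is +3.7 kcal/mol; eight of ten moves range from +2.9 kcal/mol to +4.8 kcal/mol: this step lies inside that span. The class's median added to the barrier at B3LYP-D3(BJ)/def2-SVP estimates the barrier at ωB97M-V/def2-TZVP for a next step computed alike, 1.1 kcal/mol being the allowance: for eight of ten or more of the counted steps the allowance was enough. With nothing added this step's barrier at B3LYP-D3(BJ)/def2-SVP lies 4.2 kcal/mol from the one at ωB97M-V/def2-TZVP; the class's median brings it to 19.6 kcal/mol, which is 0.5 kcal/mol off: within the allowance. This step is itself among the 141 steps counted.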